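Looking at `N[C:7](=[CH2:3])[NH:1][CH:8]=[CH2:5]` beside `N[C-:7]1[CH2:3][CH2:5][CH:8]=[NH+:1]1`, the forecaster thought of a ring closure between two methylene ends. The forecaster pictured the five atoms from C3 to C5 as one unit in which the lone pair on N1 would take part. It reasoned that the product, drawn with a negative charge on C7 and a positive charge on N1, should lie high above the neutral reactant. It argued, mistakenly, that nothing in the ring would spread the negative charge on C7 (in this azomethine ylide that charge is shared with C8), and it thought that the amino group next to C7 would be of no help. The barrier was therefore expected to be large. The forecaster judged that overlap between the two methylene ends in a five-membered array would be reasonable, and it thought that this would keep the barrier within bounds. The forecaster assumed that the transition state would have to carry much of the charge separation of the product. From that it concluded that the transition state should be late, with the ring expected to be close to shut.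

Let us put on the board what the drawn structures say by themselves. One bond, C3-C5, forms. In the drawing C7-C3 drops to a single bond, and C8-C5 drops to a single bond as well. N1-C8 rises to a double bond. The reacting atoms make a ring of five, and the product side is one molecule.

Now we turn to the saddle point, geometry before energy. There the calculation gives C3-C5 at 1.95 Å at the transition state. A word on terms before we go on: by bond order is meant the Wiberg bond order in the IAO basis, by charge the IAO charge, at B3LYP-D3(BJ)/def2-SVP on the data set's geometries. For the new bond the calculation gives a C3-C5 bond order of 0.59 at the transition state, and on its share of the change, C3-C5 has made 60% of its change in bond order. Around the ring we find a C7-C3 bond order of 1.33, a C8-C5 bond order of 1.26 and an N1-C8 bond order of 1.53. The two methylene carbons appear as C3 with a charge of -0.23 e and C5 with a charge of -0.39 e.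

How high does all this stand? Our convention for the energies: what follows is electronic energy at B3LYP-D3/TZVP in the gas phase wherever nothing else is named, with each barrier counted from the reactant as the data set optimised it on its own. Bond orders and charges are ours, at B3LYP-D3(BJ)/def2-SVP on the geometries of the RGD1 data set; the energies are that set's own, at B3LYP-D3/TZVP; the set assigned the saddle point to this reaction with a trained classifier, and it reports no path followed from it at a DFT level. For the closure the calculation gives a 73.1 kcal/mol barrier in electronic energy at B3LYP-D3/TZVP in the gas phase (above the reactant as the data set optimised it on its own). Between the two sides it gives a reaction energy in electronic energy at B3LYP-D3/TZVP in the gas phase (between the molecules of the two sides, each as the data set optimised it on its own) that comes to 31.0 kcal/mol. For the way back, the ring opening, it gives a reverse barrier of 42.1 kcal/mol in electronic energy at B3LYP-D3/TZVP in the gas phase (above the product as the data set optimised it on its own).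

We go through the items one by one. On the height of the barrier: the blind forecast of 42.0 kcal/mol for the barrier in electronic energy at B3LYP-D3/TZVP in the gas phase (above the reactant as the data set optimised it on its own) came out 31.1 kcal/mol too low. On the length of the new bond: the blind forecast of 2.05 Å for C3-C5 at the transition state came out 0.10 Å too long, which counts as a hit. On the position of the transition state: the blind forecast that the transition state would be late does not hold: this is a central transition state.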